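`C[C:7](/[CH:2]=[CH:8]/c1ccc(C(F)(F)F)cc1)=[N+:6]=[N-:5]`

One bond has to be made, C8-N5, in `C[C:7](/[CH:2]=[CH:8]/c1ccc(C(F)(F)F)cc1)=[N+:6]=[N-:5]>>C[C:7]1=[CH:2][C@@H:8](c2ccc(C(F)(F)F)cc2)[N:5]=[N:6]1`; none has to be broken. N5 is the end nitrogen of the diazo group, and C8 is the alkene carbon that carries the aryl ring with its trifluoromethyl group. C2-C7 rises to a double bond, and C8-C2 and C7-N6 each drop to a single bond. The methyl group stays on C7. The product carries a five-membered ring.

As drawn, from left to right, this step is a 1,5-electrocyclisation of a vinyldiazo compound to a 3H-pyrazole.

A few things are open before I plan around this chemistry. How high is the climb to the saddle point? How far does that figure move when I change the kind of energy? How far does it move with the level of theory, and with a solvent model around the molecule? Where does the step end up in energy?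

I need one reference figure to start from. Here the level is ωB97M-V/def2-TZVP//B3LYP-D3(BJ)/def2-SVP in the gas phase, energies are told in electronic energy and a barrier is measured from the minimum at the reactant end of the path, save where something else is named. On that footing the step has a barrier that comes to 22.6 kcal/mol in electronic energy above the minimum at the reactant end of the path at ωB97M-V/def2-TZVP//B3LYP-D3(BJ)/def2-SVP in the gas phase.

That is the bare electronic energy, and the other kinds of energy now come in one at a time. Zero-point energy is the vibrational energy that a molecule keeps even in its lowest state. With that term in, the step shows a barrier that comes to 21.7 kcal/mol in electronic energy with zero-point energy above the minimum at the reactant end of the path at ωB97M-V/def2-TZVP//B3LYP-D3(BJ)/def2-SVP in the gas phase.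

Enthalpy comes next, with a barrier that comes to 21.0 kcal/mol in enthalpy above the minimum at the reactant end of the path at ωB97M-V/def2-TZVP//B3LYP-D3(BJ)/def2-SVP in the gas phase.

The harmonic free energy gives a barrier that comes to 23.4 kcal/mol in free energy (harmonic, 1 atm) above the minimum at the reactant end of the path at ωB97M-V/def2-TZVP//B3LYP-D3(BJ)/def2-SVP in the gas phase.

A separate treatment of the low modes brings a barrier that comes to 22.8 kcal/mol in free energy (low modes after Grimme, 1 atm) above the minimum at the reactant end of the path at ωB97M-V/def2-TZVP//B3LYP-D3(BJ)/def2-SVP in the gas phase. The same treatment with the other standard state gives a barrier that comes to 22.8 kcal/mol in free energy (low modes after Grimme, 1 M) above the minimum at the reactant end of the path at ωB97M-V/def2-TZVP//B3LYP-D3(BJ)/def2-SVP in the gas phase.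

Now I keep the geometries and the electronic energy as they are and swap the method: the barrier in electronic energy above the minimum at the reactant end of the path in the gas phase, always with the saddle point and the minima on both sides as optimised at B3LYP-D3(BJ)/def2-SVP, comes to 22.3 kcal/mol at B3LYP-D3(BJ)/def2-SVP, 20.3 kcal/mol at B3LYP-D3(BJ)/6-31G(d), 24.3 kcal/mol at M06-2X/6-31G(d), 24.5 kcal/mol at ωB97X-D/def2-SVP and 22.6 kcal/mol at ωB97M-V/def2-TZVP.

The solvent models come last. Going from the gas phase to the SMD (solvation model based on density) continuum model of acetonitrile at B3LYP-D3(BJ)/def2-SVP, in electronic energy, moves the barrier, counted from the minimum at the reactant end of the path, by 0.4 kcal/mol: the two values count as about the same. A second solvent gets the same model. Going from the gas phase to the SMD (solvation model based on density) continuum model of toluene at B3LYP-D3(BJ)/def2-SVP, in electronic energy, moves the barrier, counted from the minimum at the reactant end of the path, by 0.2 kcal/mol: the two values count as about the same.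

That leaves the far end of the path, where the ring stands closed. The step has a reaction energy that comes to -12.3 kcal/mol in electronic energy between the minima at the two ends of the path at ωB97M-V/def2-TZVP//B3LYP-D3(BJ)/def2-SVP in the gas phase. The step also shows a reaction energy that comes to -1.9 kcal/mol in electronic energy between the minima at the two ends of the path at B3LYP-D3(BJ)/def2-SVP in the gas phase.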